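`Fc1c(F)c(F)c(C[S@H+:5][SiH2-:7])c(F)c1F`

The bonds to be made and broken are Si7-H5 and S5-H5, in the reaction `Fc1c(F)c(F)c(C[S@H+:5][SiH2-:7])c(F)c1F>>Fc1c(F)c(F)c(C[S:5][SiH3:7])c(F)c1F`.

As drawn, from left to right, this step is a shift of a hydrogen from sulfur to silicon in the Lewis adduct of a silylene with a single thiol molecule, the second half of the insertion into the S-H bond, computed in the gas phase.

What is the starting molecule? It is the single species `Fc1c(F)c(F)c(C[S@H+:5][SiH2-:7])c(F)c1F`. Its six-membered carbon ring carries five fluorine atoms, and the sixth ring carbon bears a methylene group. The methylene carbon is bonded to S5, which links the ring side of the molecule to the reacting atoms.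

What sits at the reacting atoms? S5 has three bonds: to the methylene carbon, to Si7 and to H5. Si7 has three bonds as well: to S5 and to two hydrogen atoms.

Where do the charges stand? As drawn, S5 carries a formal positive charge and Si7 a formal negative charge. These two charges stand on neighbouring atoms, and the molecule as a whole is neutral.

Which atom changes its partner? H5 does: S5-H5 breaks and Si7-H5 forms, both in the same step.

What is new in the product? The product is `Fc1c(F)c(F)c(C[S:5][SiH3:7])c(F)c1F`. Its new bond is Si7-H5, and Si7 now bears three hydrogen atoms. S5 now bears no hydrogen, and neither reacting atom carries a formal charge.

In this class one molecule passes through the saddle point; its barriers here are measured from the reactant at its lowest located minimum, at B3LYP-D3(BJ)/def2-SVP, on that level's own geometries and harmonic frequencies, the gas ideal at 1 atm, 298.15 K. A Gibbs free energy of activation adds to the electronic barrier the changes in zero-point energy, thermal enthalpy and, times minus the temperature, entropy. This step's barrier goes from 16.7 kcal/mol in electronic energy to 13.8 kcal/mol in free energy: by -2.9 kcal/mol. A lone molecule gives up neither its translation nor much of its rotation on the way up, so the entropy term stays small: -0.5 kcal/mol. A median correction of -2.2 kcal/mol comes from 141 counted steps of the class; the range -2.8 kcal/mol to -1.7 kcal/mol covers four of five; the step told here lies under that range. An estimate for a further step of the class: its electronic barrier with 2.2 kcal/mol taken off, give or take 0.6 kcal/mol; at least four counted steps in five bear that out. What the median correction gives here, 14.5 kcal/mol, misses the computed 13.8 kcal/mol by 0.7 kcal/mol: outside the margin.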